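`CC(=O)[C:3]1(C)[CH:4]=[CH:6][NH:7]1`

The ring in which the bonds change is made of four atoms, C3, C4, C6 and N7, and at the saddle point these same reacting atoms form a ring of four. In the reactant `CC(=O)[C:3]1(C)[CH:4]=[CH:6][NH:7]1`, C3 carries a methyl group and an acetyl group and is joined to both C4 and N7. C4 and C6 share a double bond, and N7 bears one hydrogen. The product `[H]/[N:7]=[CH:6]\[CH:4]=[C:3](\C)C(C)=O` is an open chain. Reading one structure against the other, C3-N7 breaks, C3-C4 rises to a double bond, C4-C6 drops to a single bond and C6-N7 rises to a double bond. The acetyl group and the methyl group stay on C3 throughout.

The saddle point and the minima on both sides of it were optimised at B3LYP-D3(BJ)/def2-SVP in the gas phase. The two other levels considered are single points on those geometries. What remains open is a matter of numbers. How far does the barrier of this ring opening move when the level is changed, and in which direction? How high is it at each of the three levels? On the convention: unless something else is named, an energy here is an electronic energy at B3LYP-D3(BJ)/def2-SVP in the gas phase, and a barrier is counted from the minimum at the reactant end of the path.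

The shifts are taken one level after another. Set against B3LYP-D3(BJ)/def2-SVP, M06-2X/def2-TZVP//B3LYP-D3(BJ)/def2-SVP raises the barrier, counted from the minimum at the reactant end of the path, by 4.5 kcal/mol, both in electronic energy in the gas phase. Set against B3LYP-D3(BJ)/def2-SVP, ωB97M-V/def2-TZVP//B3LYP-D3(BJ)/def2-SVP raises the barrier, counted from the minimum at the reactant end of the path, by 3.2 kcal/mol, both in electronic energy in the gas phase. Nothing in these calculations says which of the levels is to be trusted for this saddle point, and the shifts belong to this one case alone.

The barriers themselves come in the same order of levels. The calculation gives that on the geometries optimised at B3LYP-D3(BJ)/def2-SVP, the saddle point's and those of the minima on both sides, the barrier in electronic energy above the minimum at the reactant end of the path in the gas phase comes to 32.3 kcal/mol at B3LYP-D3(BJ)/def2-SVP, 36.8 kcal/mol at M06-2X/def2-TZVP and 35.6 kcal/mol at ωB97M-V/def2-TZVP.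

The reaction energies of the ring opening stand apart from the barriers. For the geometry's own level the calculation gives a -15.3 kcal/mol reaction energy in electronic energy between the minima at the two ends of the path at B3LYP-D3(BJ)/def2-SVP in the gas phase. Next comes a -13.1 kcal/mol reaction energy in electronic energy between the minima at the two ends of the path at M06-2X/def2-TZVP//B3LYP-D3(BJ)/def2-SVP in the gas phase. The third calculation yields a -12.7 kcal/mol reaction energy in electronic energy between the minima at the two ends of the path at ωB97M-V/def2-TZVP//B3LYP-D3(BJ)/def2-SVP in the gas phase.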